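Silicon was what the forecaster thought of on seeing the two structures. The step as drawn is `Cc1ccc([C:2](=[O:4])/[CH:1]=[CH:7]\[O:9][SiH3:6])cc1>>Cc1ccc(/[C:2]([O:4][SiH3:6])=[CH:1]/[CH:7]=[O:9])cc1`.

As drawn, from left to right, this step is a 1,5-shift of a silyl group between the two oxygens of a silyl enol ether of a 1,3-dicarbonyl compound.

Read the left side outward from the ring that bears the methyl group. That ring carries C2, and C2 is a carbonyl carbon with O4 as its oxygen. C2 is joined to C1, C1 is double-bonded to C7, and C7 carries O9, which holds the silyl group through Si6. On the right side the silyl group sits on O4, C2 and C1 share the double bond, and C7 with O9 makes an aldehyde end. So O4-Si6 forms and O9-Si6 breaks. In the same step C2-C1 rises to a double bond and C7-O9 rises to a double bond, while O4-C2 drops to a single bond and C1-C7 drops to a single bond. Silicon therefore has to travel from one oxygen to the other, and the two oxygens sit at the ends of a chain of three carbons.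

What should the transition state look like? The forecaster pictured silicon bound to both oxygens at once in a cyclic array. It reasoned that silicon would expand its coordination readily and that silicon-oxygen bonds would stretch easily.

How high should the barrier be? The forecaster reasoned that both oxygens would stabilise silicon at the transition state. It thought that the cyclic array would ease the climb as well.

And the two bonds to silicon? Both should be stretched beyond a normal covalent bond at the transition state. The forecaster expected the bond to O9 to be slightly longer than the bond to O4. It concluded that a geometry close to symmetric would make the transition state central.

Now the calculation. The level is ωB97M-V/def2-TZVP//B3LYP-D3(BJ)/def2-SVP in the gas phase and the energies are given in enthalpy, unless something else is named; a barrier is counted from the reactant at its lowest located minimum. How much does a surrounding medium move the barrier? Going from the gas phase to the SMD (solvation model based on density) continuum model of acetonitrile at B3LYP-D3(BJ)/def2-SVP, in electronic energy, lowers the barrier, counted from the reactant at its lowest located minimum, by 1.5 kcal/mol. Going from the gas phase to the SMD (solvation model based on density) continuum model of toluene at B3LYP-D3(BJ)/def2-SVP, in electronic energy, moves the barrier, counted from the reactant at its lowest located minimum, by 0.6 kcal/mol, which counts as about the same.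

How high is the barrier in the gas phase across five levels? The barrier in enthalpy above the reactant at its lowest located minimum in the gas phase, always with the saddle point and the minima on both sides as optimised at B3LYP-D3(BJ)/def2-SVP, comes to 4.4 kcal/mol at B3LYP-D3(BJ)/def2-SVP, 3.7 kcal/mol at B3LYP-D3(BJ)/6-31G(d), 4.8 kcal/mol at B3LYP-D3(BJ)/def2-TZVP, 6.2 kcal/mol at ωB97X-D/6-311+G(d,p) and 4.7 kcal/mol at ωB97M-V/def2-TZVP. The blind forecast of 17.0 kcal/mol for the barrier in enthalpy above the reactant at its lowest located minimum at ωB97M-V/def2-TZVP//B3LYP-D3(BJ)/def2-SVP in the gas phase lies 12.3 kcal/mol over the calculated value.

How do the two ends of the step compare in energy? The calculation returns a reaction energy of 1.1 kcal/mol in enthalpy between the separate, relaxed molecules of the two sides at ωB97M-V/def2-TZVP//B3LYP-D3(BJ)/def2-SVP in the gas phase.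

What kind of path joins them? The path has a single stage, and its saddle point has a single imaginary frequency of 265i cm-1. Of the stretching of the two forming and breaking bonds in the imaginary mode, O4-Si6 makes up 47%. Of the stretching of the two forming and breaking bonds in the imaginary mode, O9-Si6 makes up 53%.

Where do the two silicon bonds stand along that path? The path opens with O9-Si6 measuring 1.72 Å at the reactant end of the path. The optimised structure then has O9-Si6 measuring 1.90 Å at the transition state. The forecast of 1.98 Å for O9-Si6 is 0.08 Å longer than the calculated value and counts as a hit. On the other oxygen the same structure has O4-Si6 measuring 1.90 Å. The forecast of 1.93 Å for O4-Si6 is 0.03 Å longer than the calculated value and counts as a hit. Side by side, O4-Si6 at the transition state, 1.90 Å, and O9-Si6, 1.90 Å, are about the same. The path finishes with O4-Si6 measuring 1.73 Å at the product end of the path.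

What happens to the charges on the three atoms in motion? Bond orders are Wiberg bond orders in the IAO basis and charges are IAO charges, at B3LYP-D3(BJ)/def2-SVP. The charges open with O9 with a charge of -0.52 e at the reactant end of the path, O4 with a charge of -0.45 e and Si6 with a charge of 0.87 e. They then stand as O9 with a charge of -0.46 e at the transition state, O4 with a charge of -0.47 e and Si6 with a charge of 0.85 e.

How far has the bonding moved at the saddle point? Along the chain the structure has a C2-C1 bond order of 1.30 and a C1-C7 bond order of 1.42. The carbon-oxygen bonds stand at an O4-C2 bond order of 1.37 and a C7-O9 bond order of 1.41. The bonds to silicon have an O4-Si6 bond order of 0.47 and an O9-Si6 bond order of 0.48. O4-Si6 stands at 61% of its change in bond order. O9-Si6 stands at 40% of its change in bond order. On average the two forming and breaking bonds stand at 50% of their change in bond order. The step also has a synchronicity of 0.79 at the transition state. The blind forecast that the transition state would be central holds: this is a central transition state.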